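Look at the structures with me, and begin where the forecaster began. On seeing `C/[C:9]([CH2:8][C:7](=O)O)=[N:6]\O` next to `[CH2:8]=[C:9](C)[N:6](O)[C:7](=O)O`, the forecaster thought of a carboxyl carbon that migrates across a three-atom frame. What can you read off the drawings yourself? C7 is the carboxyl carbon, and in the reactant it hangs on the methylene carbon C8. C8 is joined to C9, which carries a methyl group and a double bond to N6. N6 bears a hydroxyl group. In the product C7 sits on N6. So C7-N6 forms and C8-C7 breaks. C8-C9 rises to a double bond, and C9-N6 drops to a single bond. The reacting atoms C7, C8, C9 and N6 close a ring of four atoms at the transition state.

How did the reasoning go from there? The forecaster pictured C7 roughly midway between C8 and N6, with C9 as the anchor of the frame. It reasoned that a four-centre shift of a carbon group would lack good orbital overlap, so the barrier should be high. The forecaster thought the carboxyl group on C7 and the hydroxyl group on N6 would soften that barrier only slightly. The forecaster judged the exchange of bonds to be close to even in energy, so the transition state should lie near the middle of the path. Both partial bonds were expected to be long, and the forecaster assumed that the breaking bond would be a little longer than the forming one.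

Now turn to the calculation, geometry first. Where is the migrating carbon at the saddle point? The optimised structure has a C7-N6 distance of 1.51 Å at the transition state. On this forming bond, the forecast of 2.05 Å for C7-N6 came out 0.54 Å too long. For scale, the same pair of atoms ends with a C7-N6 distance of 1.36 Å at the product end of the path. And the bond that is being given up? It starts from a C8-C7 distance of 1.52 Å at the reactant end of the path, and at the saddle point you find a C8-C7 distance of 2.00 Å at the transition state. The forecast of 2.12 Å for C8-C7 came out 0.12 Å too long, which counts as a hit.

How high is the climb? A word on conventions before any energy: barriers are counted from the minimum at the reactant end of the path; unless something else is named they are given in electronic energy, in the gas phase, at ωB97M-V/def2-TZVP//B3LYP-D3(BJ)/def2-SVP. The calculation finds a barrier in electronic energy above the minimum at the reactant end of the path at ωB97M-V/def2-TZVP//B3LYP-D3(BJ)/def2-SVP in the gas phase that comes to 60.9 kcal/mol. As to that height, the blind forecast of 62.0 kcal/mol for the barrier in electronic energy above the minimum at the reactant end of the path at ωB97M-V/def2-TZVP//B3LYP-D3(BJ)/def2-SVP in the gas phase came out 1.1 kcal/mol too high, which counts as a hit. The two ends of the path are separated by a 10.6 kcal/mol reaction energy in electronic energy between the minima at the two ends of the path at ωB97M-V/def2-TZVP//B3LYP-D3(BJ)/def2-SVP in the gas phase. At this level, the step is further uphill than the nearly even exchange of bonds that the forecaster expected.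

One question remains: how far along are the bonds when the top is reached? You need a definition here: by bond order is meant the Wiberg bond order in the IAO basis, by charge the IAO charge, at B3LYP-D3(BJ)/def2-SVP. For the new bond, C7-N6 stands at 69% of its change in bond order at the transition state. For the old one, C8-C7 stands at 53% of its change in bond order. Across the pair, the two forming and breaking bonds have made 61% of their change in bond order on average. Regarding the place of the saddle point on the path, the blind forecast that the transition state would be central does not hold: this is a late transition state.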